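Question: for the step `C=[C:3](C(C)=O)[C:7]([OH:9])=[CH2:4]>>[H]/[O+:9]=[C-:7]\[CH2:4][C:3](=C)C(C)=O`, what barrier do two calculations on one set of geometries give, where does this step stand among the steps of its class, and what is to be allowed for on a next step of that class?

C7 bears a hydroxyl group and C3 an acetyl group; C7 and C3 are the two inner carbons of a diene, joined by a single bond, with C4 as the methylene end of the double bond on C7 and an unlabelled methylene end on C3. A class here gathers steps in which the same bonds change; in this step a carbon-carbon bond forms, a carbon-carbon bond breaks, a carbon-oxygen single bond becomes a double bond and a carbon-carbon double bond becomes a single bond; its fellow members are steps that start from one molecule, from a public data set, recomputed here. Membership goes by the changing bonds and by which of them share an atom, not by what else the molecule bears; the largest member has 10 non-hydrogen atoms.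

In this step C3-C4 forms and C7-C3 breaks, which passes C3, with its acetyl group and its methylene end, from C7 over to C4. C7-O9 rises to a double bond, and C7-C4 drops to a single bond. At the saddle point C3, C4 and C7 form a three-membered ring, and O9 lies outside it. New in the product is a methylene carbon, C4, bonded to both C7 and C3. C7 now has O9 and C4 as its two neighbours and bears a formal negative charge, while O9, with its hydrogen, bears a formal positive charge.

Barriers from the minimum at the reactant end of the path, in electronic energy, in the gas phase, on geometries optimised at B3LYP-D3(BJ)/def2-SVP. At B3LYP-D3(BJ)/def2-SVP this step's barrier is 68.9 kcal/mol, at ωB97M-V/def2-TZVP 68.7 kcal/mol: a move by -0.2 kcal/mol. In its class, 73 steps computed alike, the same change comes to -2.7 kcal/mol in the median and to between -4.4 kcal/mol and -0.3 kcal/mol in eight of ten: this step lies over the upper end of that span. For a next step of this class computed alike, add the class's median to its barrier at B3LYP-D3(BJ)/def2-SVP and allow 2.4 kcal/mol either way for the barrier at ωB97M-V/def2-TZVP: in the class itself that held for eight of ten or more of the steps. This step's own barriers, 68.9 kcal/mol at B3LYP-D3(BJ)/def2-SVP and 68.7 kcal/mol at ωB97M-V/def2-TZVP, differ by 0.2 kcal/mol; once the median is added the distance is 2.5 kcal/mol (the sum: 66.2 kcal/mol): outside the allowance; here the barrier at B3LYP-D3(BJ)/def2-SVP taken as it is lies nearer than the sum. This step is itself among the 73 steps counted.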